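Read this step with me from left to right: `CO/[CH:6]=[CH:9]/[CH:5]=[CH2:4].O=C(C1CC1)[CH:1]=[CH2:8]>>CO[C@@H:6]1[CH:9]=[CH:5][CH2:4][C@@H:1](C(=O)C2CC2)[CH2:8]1`. What crossed the forecaster's mind, with only these structures in hand? The forecaster's first thought was that both new bonds would form in one transition state.

Before we follow that thought, let us fix the names. As drawn, from left to right, this step is a Diels-Alder reaction. Partner A is `[CH2:4]=[CH:5]/[CH:9]=[CH:6]/OC`, which bears C4, C5, C6 and C9, and partner B is `[CH2:8]=[CH:1]C(=O)C1CC1`, which bears C1 and C8. Now you can read the changes off the drawing. C4-C1 forms and C6-C8 forms, and these two new bonds close a ring of six carbons. C5-C9 rises to a double bond. C4-C5 drops to a single bond, C9-C6 drops to a single bond, and C1-C8 drops to a single bond. The methoxy group sits on C6, and the cyclopropyl ketone sits on C1.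

What did the forecaster make of those two groups? The forecaster reasoned that the methoxy group would act as a donor and that the ketone would act as an acceptor. Such a matched pair should have a barrier below that of an unsubstituted pair.

Is there a catch? To the forecaster, C4 would be the most electron-rich carbon of partner A and C8 the most electron-poor carbon of partner B. The drawing, though, pairs C4 with C1 and C6 with C8. The forecaster argued that this pairing would leave the strongest donor-acceptor contact unused and would cost some energy. It thought that the two bonds would also form more evenly for this reason. Some unevenness was still expected: the bond to the electrophilic C8 should be somewhat more advanced, and C6-C8 should be the shorter of the two. C4-C1 would be the longer one, joining the remote end of partner A to the carbon that bears the ketone. The forecaster concluded that the transition state would be early, with both forming bonds still long. It guessed a value for the barrier and a value for each of the two lengths.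

Now let us turn to the calculation. How high is the climb? Unless something else is named, barriers are counted from the separated molecules and given in electronic energy, in the gas phase, at ωB97M-V/def2-TZVP//B3LYP-D3(BJ)/def2-SVP. For this step the calculation gives a barrier of 16.9 kcal/mol in electronic energy above the separated molecules at ωB97M-V/def2-TZVP//B3LYP-D3(BJ)/def2-SVP in the gas phase. The blind forecast of 19.0 kcal/mol for the barrier in electronic energy above the separated molecules at ωB97M-V/def2-TZVP//B3LYP-D3(BJ)/def2-SVP in the gas phase proved 2.1 kcal/mol too high. The equation as a whole carries a -43.1 kcal/mol reaction energy in electronic energy between the separate, relaxed molecules of the two sides at ωB97M-V/def2-TZVP//B3LYP-D3(BJ)/def2-SVP in the gas phase.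

What does the top of the climb look like? You are looking at the exo transition state, and its reacting atoms form a ring of six atoms. The optimised structure has a single imaginary frequency of 470i cm-1. Along the path the bonds change in one stage.

Take the two new bonds one at a time. The saddle point has a C4-C1 distance of 2.37 Å at the transition state. The forecast of 2.32 Å for C4-C1 proved 0.05 Å too short, which counts as a hit. Its partner in the ring closure comes out with a C6-C8 distance of 2.09 Å. The forecast of 2.15 Å for C6-C8 proved 0.06 Å too long, which counts as a hit. And where do these two bonds end up? The path closes on a C4-C1 distance of 1.55 Å at the product end of the path and a C6-C8 distance of 1.54 Å.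

For the next question, bond orders are Wiberg bond orders in the IAO basis and charges are IAO charges, at B3LYP-D3(BJ)/def2-SVP. How far have the bonds come at the saddle point? The new bonds stand at a bond order of 0.30 for C4-C1 at the transition state and a bond order of 0.43 for C6-C8. Inside partner A you find a bond order of 1.41 for C5-C9, a bond order of 1.52 for C4-C5 and a bond order of 1.35 for C9-C6. On partner B the calculation has a bond order of 1.42 for C1-C8. What about the electrons? Partner A has given up 0.13 e of charge at the transition state, and partner B has taken up 0.13 e of charge at the transition state. Now put the new bonds on a scale from start to finish. C4-C1 has covered 31% of the way to its product bond order at the transition state, and C6-C8 has covered 43% of the way to its product bond order. The two forming bonds have made 37% of their change in bond order on average. The blind forecast that the transition state would be early holds: the transition state is early.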